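What has to happen to the bonds in this step, `FC(F)(F)O/[CH:9]=[CH:4]/[CH2:5][N:8]=[N+:3]=[N-:1]>>FC(F)(F)O[C@@H:9]([N:1]=[N+:3]=[N-:8])[CH:4]=[CH2:5]`?

Start with the bonds that have to be made and broken: N1-C9 forms and N8-C5 breaks. The step drawn here, read from left to right, is a [3,3]-sigmatropic shift of an allylic azide (Winstein rearrangement).

The left-hand molecule is an open chain of three carbons, with an azide group on its methylene end, C5, joined there through N8. The three nitrogens run N8, N3, N1, and N1 is the free end, bearing the formal negative charge. The double bond of this molecule lies between C9 and C4, drawn trans, and C9 carries the trifluoromethoxy group. Read along the chain C9, C4, C5, N8, N3, N1: the bond that breaks, N8-C5, stands in its middle, and the new bond, N1-C9, joins its two ends.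

The right-hand molecule is an isomer of the left-hand one, so one molecule stands on each side. Its azide group hangs on C9, joined through N1, and N8 is now the free end, with the formal negative charge on it. C9-C4 drops to a single bond and C5-C4 rises to a double bond, which makes C5 the methylene end of a terminal vinyl group. C9 is a stereocentre in this molecule, drawn as one of its two mirror-image forms.

For both reaction energies the reactant side's energy is taken off the product side's: a difference between the reactant and the product, each at its lowest located minimum; the geometries, the harmonic frequencies and the energies all come from one level, B3LYP-D3(BJ)/def2-SVP in the gas phase; in this class one molecule becomes another. The correction of this step is -0.5 kcal/mol: its reaction energy is -0.8 kcal/mol in electronic energy and -1.3 kcal/mol with zero-point energy. Zero-point energy is what vibrations hold even at absolute zero; the number of molecules stays the same, so no free motion is traded for vibration: the correction comes from vibrations that have grown stiffer or softer. Across all classes, over 14,077 computed steps in which one molecule becomes another (none larger than 26 non-hydrogen atoms), around a median of 0.0 kcal/mol, four in five of the corrections lie from -0.9 kcal/mol to +1.8 kcal/mol; without a class to go by, the estimate is the electronic reaction energy itself, give or take 1.8 kcal/mol. Narrowed to this class (108 counted steps) the median correction is -0.5 kcal/mol and four in five fall between -0.9 kcal/mol and -0.3 kcal/mol; this step lies inside that range. The finer rule puts the reaction energy with zero-point energy of a further step of the class at its electronic reaction energy less 0.5 kcal/mol, margin 0.4 kcal/mol, as far as that range reaches from the median; it is the correction's spread that the margin measures: how accurate the reaction energy is at this level is another matter. On this step the coarser rule adds nothing: -0.8 kcal/mol against -1.3 kcal/mol computed, 0.5 kcal/mol apart, inside the coarser rule's margin of 1.8 kcal/mol. The class's rule on this step: -0.8 kcal/mol less 0.5 kcal/mol gives -1.3 kcal/mol, which is the computed value to the tenth; the nearer estimate is the class's.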